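Note to self on the aldehyde pair, one group changed. Start with the drawing: `CO[C:6]1=[CH:2][CH:7]=[CH:5]C1.FC(F)[CH:3]=[O:9]>>CO[C@@:6]12C[C@@H:5]([CH:7]=[CH:2]1)[O:9][C@H:3]2C(F)F`. The diene `CO[C:6]1=[CH:2][CH:7]=[CH:5]C1` carries a methoxy group on C6, one of its two ends, and C5 is the other end. C2 and C7 are the inner carbons, and the ring methylene joins C5 to C6. The aldehyde `[O:9]=[CH:3]C(F)F` has its difluoromethyl group on C3, the carbonyl carbon, and O9 is the carbonyl oxygen. In the propyl member the aldehyde is `CCCC=O` and the diene stays as it was. The varied group therefore stands directly on an atom that gains a bond.

Two bonds form, C6-C3 and C5-O9. C2-C7 rises to a double bond, while C6-C2, C7-C5 and C3-O9 each drop to a single bond. The products are `CO[C@:6]12[CH:2]=[CH:7][C@H:5](C1)[O:9][C@H:3]2C(F)F` and `CCC[C@@H:3]1[O:9][C@@H:5]2[CH:7]=[CH:2][C@@:6]1(OC)C2`. The new six-membered ring in each holds C6, C3, O9, C5, C7 and C2, with the old methylene as a bridge between C5 and C6. At the transition state the reacting atoms form a ring of six atoms, endo in both members.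

What does the group on C3 do to the step? The forecaster reasoned that the methoxy group would help the diene push electrons into the empty orbital of the carbonyl. The forecaster assumed that a group sitting on a reacting atom would strongly shape the barrier. A difluoromethyl group should pull density away from the carbonyl carbon and lower that empty orbital. A propyl group should do the opposite and leave a sluggish aldehyde. The forecaster judged the two groups to be of comparable size and expected the electronic effect to dominate. The forecaster expected the difluoromethyl member to have the clearly lower barrier, and it guessed a figure for the gap.

Unless the sentence names something else, read every energy as electronic energy at ωB97M-V/def2-TZVP on geometries from B3LYP-D3(BJ)/def2-SVP in the gas phase and every barrier as measured from the separated molecules. On the order of the two members: the blind forecast that the difluoromethyl member would have the lower barrier holds: the barrier in electronic energy above the separated molecules at ωB97M-V/def2-TZVP//B3LYP-D3(BJ)/def2-SVP in the gas phase for the difluoromethyl member, 15.6 kcal/mol, is lower than that for the propyl member, 24.7 kcal/mol. The blind forecast of 4.0 kcal/mol for the gap by which the difluoromethyl member would lie below the other, both barriers taken in electronic energy above the separated molecules at ωB97M-V/def2-TZVP//B3LYP-D3(BJ)/def2-SVP in the gas phase, came out 5.1 kcal/mol too small. From one member to the other, the barrier in electronic energy above the separated molecules at ωB97M-V/def2-TZVP//B3LYP-D3(BJ)/def2-SVP in the gas phase of the propyl member lies 9.1 kcal/mol above that of the difluoromethyl member.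

Now the two transition states. The charges are IAO charges and the bond orders are of Wiberg's kind, in the IAO basis, at B3LYP-D3(BJ)/def2-SVP. The varied group stands on C3, the atom to look at now. The charge on C3 at the transition state of the difluoromethyl member, 0.09 e, is more negative than that at the transition state of the propyl member, 0.14 e. For the two forming bonds, C6-C3 and C5-O9, and for the other reacting atoms, the two members are about the same in the mean share of their change in bond order that the two forming bonds have made, the charge on C6, the charge on C5, the charge on O9 and the synchronicity, all at the transition state. Along the path, the transition state is central in both members. Where the step ends, the reaction energy in electronic energy between the separate, relaxed molecules of the two sides at ωB97M-V/def2-TZVP//B3LYP-D3(BJ)/def2-SVP in the gas phase for the difluoromethyl member, -13.7 kcal/mol, is lower than that for the propyl member, -7.8 kcal/mol. Last, the barrier in electronic energy above the separated molecules at B3LYP-D3(BJ)/def2-SVP in the gas phase for the difluoromethyl member, 10.9 kcal/mol, is lower than that for the propyl member, 21.5 kcal/mol.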